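`CC(C)[C@H:4](C(F)F)[C:7](=O)[CH:3]=[N+:1]=[N-:8]>>CC(C)[C@H:4](C(F)F)[CH:3]=[C:7]=O.[N:1]#[N:8]`

`COC(=O)C[C@H:4](C(C)C)[C:7](=O)[CH:3]=[N+:1]=[N-:8]>>COC(=O)C[C@H:4](C(C)C)[CH:3]=[C:7]=O.[N:1]#[N:8]`

As drawn, from left to right, either reaction is a Wolff rearrangement.

The single change between the two structures is one group on C4. The difluoromethyl member carries a difluoromethyl group there, a carbon with two fluorines and one hydrogen, and the (methoxycarbonyl)methyl member carries a methylene that leads on to a methyl ester. Each starting molecule is a diazo ketone: C7 is the ketone carbon, C3 is the diazo carbon with one hydrogen on it, and N1 and N8 are the two nitrogens of the diazo unit, with N1 bonded to C3. C4 stands on the other side of the ketone and holds a hydrogen, an isopropyl group and the group that differs. Both reactions make and break the same bonds. C3-N1 breaks, which sets N1 and N8 free as a molecule of nitrogen, with N1-N8 as its triple bond. C4-C7 breaks and C4-C3 forms, so C4 shifts across by one atom and takes its three substituents along. C7-C3 rises to a double bond. The group that differs sits directly on C4, where one bond breaks and another forms. The organic product in each case is a ketene: C7 keeps its oxygen, and C3 carries one hydrogen and C4.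

Either member's barrier starts from the reactant at its lowest located minimum; one set of geometries, from B3LYP-D3(BJ)/def2-SVP, serves both kinds of energy, and the harmonic frequencies come from there too; all barriers here come from one level, B3LYP-D3(BJ)/def2-SVP, in the gas phase; two barriers that lie 1.0 kcal/mol or less apart count as too close to call; the free energies are for 298.15 K, each molecule taken as an ideal gas at 1 atm.

The difluoromethyl member's barrier stands at 43.7 kcal/mol and the (methoxycarbonyl)methyl member's at 42.4 kcal/mol in electronic energy: the two lie 1.3 kcal/mol apart, and the (methoxycarbonyl)methyl member has the lower barrier.

The difluoromethyl member comes to a barrier of 38.2 kcal/mol in free energy, the (methoxycarbonyl)methyl member to one of 37.3 kcal/mol: the two lie 0.9 kcal/mol apart, too close to call.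

Going from electronic energy to free energy, the barrier of the difluoromethyl member moves by -5.5 kcal/mol, that of the (methoxycarbonyl)methyl member by -5.1 kcal/mol; with its sign, as the (methoxycarbonyl)methyl member's barrier less the difluoromethyl member's, the gap reads -1.3 kcal/mol and then -0.9 kcal/mol: a move of 0.4 kcal/mol.

Across 65 counted pairs of 69 reactions in this class, a barrier's move has a median size of 5.0 kcal/mol, a gap's move one of 1.0 kcal/mol, and eight of ten gaps move by no more than 1.9 kcal/mol; taken over the 24 pairs whose gap is called in electronic energy: the same order in free energy in 16, the other order in 1, too close to call in 7; this pair is among those counted.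

Should a further pair of this class come up, what the gap is in electronic energy serves as the estimate in free energy, and eight of ten stay within 1.9 kcal/mol of that; the barriers themselves move at least twice as far: 5.0 kcal/mol in the median against 1.0 kcal/mol; these numbers leave aside how near the harmonic treatment comes to the truth.

With 0.4 kcal/mol, the move of this pair's gap lies within the allowance of 1.9 kcal/mol; and the order that is called in electronic energy cannot be called in free energy.

How often such an estimate holds was counted on some computed cases of the class; for further cases it may hold less often.

Outside that comparison, on the same geometries, the more reliable ωB97M-V/def2-TZVP gives electronic barriers of 33.7 kcal/mol for the difluoromethyl member and 32.3 kcal/mol for the (methoxycarbonyl)methyl member.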